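`NC(=O)[c:6]1o[n:3][c:8](N)[cH:5]1`

Student: How high is the barrier when C6 of this ring reaches across to N3, and how close did a forecast from the structures alone come?

Let us begin with what the forecaster could see. It had the two drawn structures, the reactant `NC(=O)[c:6]1o[n:3][c:8](N)[cH:5]1` and the product `NC(=O)[C:6]12O[N:3]1[C:8](N)=[CH:5]2`, the bonds that change, and the method and medium of the calculation. It saw no energy, no length and no bond order.

Read the drawings yourself. The reactant is a five-membered ring holding one oxygen, N3, C8, C5 and C6. C8 carries an amino group and C6 carries a carboxamide group. In the product, C6-N3 forms across the ring. C6, N3 and the oxygen now make up a three-membered ring, and this is fused to a four-membered ring of C6, N3, C8 and C5. As drawn, nothing breaks. C6 ends up with four single bonds.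

Now the forecast. The forecaster reasoned that the flat, delocalised ring of the reactant would be a comfortable arrangement, with the amino group feeding into it and the carboxamide pulling from it. It thought that the product would give up this delocalisation and pay for two small rings besides, one of them containing a weak bond between oxygen and nitrogen. The forecaster concluded that the step should be strongly uphill. The substituents were expected to give no help. The forecaster argued that the amino group would mainly stabilise the reactant, and it thought that the carboxamide would lose its conjugation with the ring as C6 turns tetrahedral. The forecaster also expected such a closure to be electronically unfavourable on the ground-state surface. With no breaking bond to compensate, the forecaster inferred that the transition state should look like the product, with the new bond largely made. It therefore expected a C6-N3 distance past the midpoint between the distance across the reactant ring and the final bond.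

On to the calculation, geometry to begin with. The optimised saddle point has C6-N3 at 1.87 Å at the transition state, and it carries a single imaginary frequency of 848i cm-1. For that distance, the blind forecast of 1.80 Å for C6-N3 at the transition state came out 0.07 Å too short, which counts as a hit. At the end of the journey the optimised structure has C6-N3 at 1.46 Å at the product end of the path.

For the energies a convention is needed: barriers are counted from the minimum at the reactant end of the path; unless something else is named they are given in electronic energy, in the gas phase, at B3LYP-D3(BJ)/def2-SVP. Between reactant and bicyclic product lies a 70.6 kcal/mol reaction energy in electronic energy between the minima at the two ends of the path at B3LYP-D3(BJ)/def2-SVP in the gas phase. Two further functionals were tried on the same structures. One gives a barrier in electronic energy above the minimum at the reactant end of the path at M06-2X/def2-TZVP//B3LYP-D3(BJ)/def2-SVP in the gas phase that comes to 90.3 kcal/mol. The other gives a barrier in electronic energy above the minimum at the reactant end of the path at ωB97M-V/def2-TZVP//B3LYP-D3(BJ)/def2-SVP in the gas phase that comes to 88.9 kcal/mol. The method that supplied the geometry yields a barrier in electronic energy above the minimum at the reactant end of the path at B3LYP-D3(BJ)/def2-SVP in the gas phase that comes to 91.4 kcal/mol. Against that number, the blind forecast of 62.0 kcal/mol for the barrier in electronic energy above the minimum at the reactant end of the path at B3LYP-D3(BJ)/def2-SVP in the gas phase came out 29.4 kcal/mol too low.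

What remains is how far the bonding has come at the saddle point. A word on definitions: charges are IAO charges and bond orders are Wiberg bond orders in the IAO basis. The two atoms that join begin with 0.15 e on C6 at the reactant end of the path and -0.19 e on N3. At the top of the path they carry 0.37 e on C6 at the transition state and -0.31 e on N3. The new link shows a C6-N3 bond order of 0.43, and around the ring there are a C6-C5 bond order of 1.08, a C8-C5 bond order of 1.41 and a C8-N3 bond order of 1.11. The path has a single stage. C6-N3 has made 38% of its change in bond order at the transition state. On the place of the saddle point along the path, the blind forecast that the transition state would be late does not hold: this is an early transition state.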